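The forecaster saw the drawn structures and the bonds that change, along with the level and the medium, and it saw no number from the calculation. The step as drawn is `COC(=O)[C@H:6](F)[CH2:5][O:4][C:8](SC)=[S:3]>>COC(=O)[C:6](F)=[CH2:5].CS[C:8](=[O:4])[SH:3]`. As drawn, from left to right, this step is a Chugaev elimination.

What must happen to the atoms? Read off the drawing, H6-S3 forms, H6-C6 breaks and C5-O4 breaks. C6-C5 rises to a double bond, O4-C8 rises to a double bond, and C8-S3 drops to a single bond. C6 carries the fluorine and the ester group, C5 is a methylene carbon, and the products are the alkene `C=C(F)C(=O)OC` and `CSC(=O)S`.

What could be foreseen from that drawing alone? The forecaster reasoned that H6 would pass from C6 to S3 in one cyclic transition state. It expected the ester group and the fluorine on C6 to make H6 unusually acidic and to ease the transfer. The forecaster judged that a fluorine on a doubly bonded carbon would be no strongly favourable arrangement. It also reasoned that the primary carbon C5 would give little cationic stabilization as C5-O4 broke. The forecaster concluded that the barrier should stand toward the lower end of its range for a cyclic elimination, pulled there by the acidic hydrogen. At the top of the climb, H6-C6 should be stretched, and H6-S3 should be somewhat longer than a finished bond between sulfur and hydrogen. The forecaster pictured a transition state near the middle of the path.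

How high is the climb? For the heights, unless the sentence names something else, read every energy as electronic energy at ωB97M-V/def2-TZVP on geometries from B3LYP-D3(BJ)/def2-SVP in the gas phase and every barrier as measured from the minimum at the reactant end of the path. The calculation arrives at a 46.1 kcal/mol barrier at ωB97M-V/def2-TZVP//B3LYP-D3(BJ)/def2-SVP in the gas phase, in electronic energy, above the minimum at the reactant end of the path. The blind forecast of 33.0 kcal/mol for the barrier in electronic energy above the minimum at the reactant end of the path at ωB97M-V/def2-TZVP//B3LYP-D3(BJ)/def2-SVP in the gas phase was 13.1 kcal/mol too low.

Where do the two ends of the step stand relative to each other? The step as a whole comes with a reaction energy of 6.0 kcal/mol at ωB97M-V/def2-TZVP//B3LYP-D3(BJ)/def2-SVP in the gas phase, in electronic energy, between the minima at the two ends of the path.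

What kind of path connects them? The path has a single stage. It crosses its saddle point with a single imaginary frequency of 1021i cm-1. Which atoms carry that motion? Of the stretching of the three forming and breaking bonds in the imaginary mode, H6-C6 makes up 54%, and of the stretching of the three forming and breaking bonds in the imaginary mode, H6-S3 makes up 44%. For the carbon-oxygen bond, of the stretching of the three forming and breaking bonds in the imaginary mode, C5-O4 makes up 2%.

Next comes the hydrogen on its way out of C6. The bond starts from an H6-C6 distance of 1.10 Å at the reactant end of the path and stands at an H6-C6 distance of 1.34 Å at the transition state in the optimised saddle point. The forecast of 1.36 Å for H6-C6 was 0.02 Å too long, which counts as a hit.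

At the receiving atom, the computed structure has an H6-S3 distance of 1.67 Å. The forecast of 1.62 Å for H6-S3 was 0.05 Å too short, which counts as a hit. The finished bond comes with an H6-S3 distance of 1.36 Å at the product end of the path.

What of the bond to oxygen at C5? It goes from a C5-O4 distance of 1.43 Å at the reactant end of the path to a C5-O4 distance of 1.95 Å at the transition state. The four atoms H6, C6, C5 and O4 are related by an angle H6-C6-C5-O4 of -17° at the transition state. The path is the s-cis one: the oxygen of the non-reacting carbonyl group on C6 stands on the same side of its bond to C6 as the forming double bond C6-C5.

How is the electron density shared out at the saddle point? Here bond orders are Wiberg bond orders in the IAO basis and charges are IAO charges, at B3LYP-D3(BJ)/def2-SVP. The charge at the oxygen runs from -0.29 e on O4 at the reactant end of the path to -0.38 e on O4 at the transition state. At the sulfur it runs from -0.20 e on S3 at the reactant end of the path to -0.13 e on S3 at the transition state. The hydrogen in transit goes from 0.16 e on H6 at the reactant end of the path to 0.16 e on H6 at the transition state.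

Which bond orders stand at the top of the path? The two bonds to the moving hydrogen show an H6-S3 bond order of 0.45 and an H6-C6 bond order of 0.44. Around the rest of the ring, the calculation has a C6-C5 bond order of 1.29, an O4-C8 bond order of 1.50 and a C8-S3 bond order of 1.28. The bond order of H6-C6 at the transition state, 0.44, and that of C5-O4, 0.40, are about the same.

The last question is where the saddle point stands along the path. H6-S3 has covered 49% of the way to its product bond order at the transition state, and H6-C6 has covered 51% of the way to its product bond order. For the bond to oxygen, C5-O4 has covered 57% of the way to its product bond order. The three forming and breaking bonds have made 52% of their change in bond order on average, with a synchronicity of 0.95 at the transition state. The blind forecast that the transition state would be central holds: the transition state is central.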